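Bonds to make and to break come from the drawing `C[C:7]#[CH:3].CC(C)C[S:6][OH:1]>>CC(C)C[S@:6](/[CH:3]=[CH:7]/C)=[O:1]`: C7-H1 and C3-S6 are made, and O1-H1 is broken. The step drawn here, read from left to right, is a syn addition of a sulfenic acid to an alkyne over five centres, giving the vinyl sulfoxide. The left side holds two molecules. One is propyne, `[CH:3]#[C:7]C`, a terminal alkyne with a methyl group on C7 and a hydrogen on C3. The other is the sulfenic acid `CC(C)C[S:6][OH:1]`, with an isobutyl group on S6 and a hydroxyl group made up of O1 and H1 on the same sulfur. The right side holds one molecule, the vinyl sulfoxide `C/[CH:7]=[CH:3]/[S@:6](=[O:1])CC(C)C`. The triple bond C7-C3 drops to a double bond, and the sulfur-oxygen bond, drawn single on the left side, is drawn double on the right. Across the new carbon-carbon double bond, S6 on C3 and the former H1 on C7 stand cis, and the methyl group on C7 stands trans to S6. S6 is a stereocentre in the product, drawn with one configuration. Geometries, harmonic frequencies and energies are all computed at B3LYP-D3(BJ)/def2-SVP in the gas phase; the class is one in which two molecules become one; the two reaction energies told here are taken between the separate, relaxed molecules of the two sides, as the product side's energy less the reactant side's. A correction of +2.9 kcal/mol leads from this step's reaction energy of -24.9 kcal/mol in electronic energy to -22.0 kcal/mol with zero-point energy. The correction is a change in zero-point energy, the energy that every vibration keeps even at absolute zero: two molecules end as one, so free motion has turned into further vibrations, and the product side holds more zero-point energy. Whatever the class, over 22,029 computed steps in which two molecules become one, the largest with 28 non-hydrogen atoms, +4.5 kcal/mol is the median correction, and from +3.4 kcal/mol to +5.6 kcal/mol lie four in five; where no class is known, add 4.5 kcal/mol to the electronic reaction energy and keep a margin of 1.1 kcal/mol. That margin comes from the classes counted, most of them cycloadditions, and holds less often outside them. Within the class, over 289 counted steps, the correction has its median at +2.9 kcal/mol; +2.7 kcal/mol to +3.1 kcal/mol holds four of five; this step's own correction lies inside that range. The reaction energy with zero-point energy of a further step of this class is estimated by its electronic reaction energy plus 2.9 kcal/mol, the margin being 0.2 kcal/mol, as far as that range reaches from the median; both margins are on the correction between the two kinds of energy, neither on the level's own error. Here the rule by the count of molecules yields -20.4 kcal/mol and the calculation -22.0 kcal/mol: a gap of 1.6 kcal/mol, outside that rule's margin of 1.1 kcal/mol. The class's rule on this step: -24.9 kcal/mol plus 2.9 kcal/mol gives -22.0 kcal/mol, which is the computed value to the tenth; here the class's rule comes nearer.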